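Ethanol and cyanamide combine to one molecule in the step `C[CH2:5][OH:6].N[C:8]#[N:4]>>C[CH2:5]/[N:4]=[C:8](/N)[OH:6]`. How high is the barrier of this step, and how long are the three forming and breaking bonds C5-N4, O6-C8 and C5-O6 at the transition state? Bond orders (Wiberg, IAO basis) and IAO charges are ours, at B3LYP-D3(BJ)/def2-SVP on the geometries of the RGD1 data set. The saddle point and the energies are that set's own: electronic energies at B3LYP-D3/TZVP in the gas phase, each side as the set optimised it, each molecule on its own. The set assigned the saddle point to this reaction with a trained classifier, and it reports no path followed from it at a DFT level.

The drawn structures fix the bookkeeping. In the reactants C5 is bonded to O6, and C8 carries a triple bond to N4 and an amino group. In the product C5 is bonded to N4, O6 is bonded to C8 and keeps its hydrogen, and C8 and N4 share a double bond. So C5-N4 forms, O6-C8 forms and C5-O6 breaks. The four reacting atoms C5, O6, C8 and N4 make a ring of four atoms at the transition state.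

What kind of saddle point would this be? The forecaster reasoned that no proton moves, so that a strong single bond to a saturated carbon would have to be cleaved inside the small ring. It reasoned that C5 would have to accept N4 from the side on which O6 leaves, with poor overlap to both partners. The forecaster pictured a cation-like C5 between the oxygen and the nitrogen, and it expected both partial bonds to C5 to be long. The forecaster thought that the gas phase would give such charge separation no help, so that the barrier should stay very high.

For the height of the saddle point the calculation gives a barrier of 70.2 kcal/mol above the separate reactants. The blind forecast of 77.0 kcal/mol for the barrier was 6.8 kcal/mol too high. The two sides are set apart by a reaction energy that comes to -19.8 kcal/mol. The back reaction has a reverse barrier of 89.9 kcal/mol above the product.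

The geometry comes next. The optimised ring has C5-N4 at 2.46 Å and O6-C8 at 1.54 Å and C5-O6 at 2.07 Å at the transition state. On the new bond to nitrogen: the forecast of 2.05 Å for C5-N4 was 0.41 Å too short. As for the bond that breaks, the forecast of 2.00 Å for C5-O6 was 0.07 Å too short, which counts as a hit. How far the two contacts of C5 have changed is read from the bond orders: C5-N4 has made 34% of its change in bond order, and C5-O6 has made 63% of its change in bond order. For the third bond, O6-C8 has made 67% of its change in bond order.

In short: a barrier of 70.2 kcal/mol above the separate reactants at B3LYP-D3/TZVP; C5-N4 at 2.46 Å and O6-C8 at 1.54 Å and C5-O6 at 2.07 Å at the transition state.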